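Two bonds have to be made in `C/[N+:5]([CH2-:1])=[CH:3]/C#N.N#CC[CH:8]=[CH2:6]>>C[N:5]1[CH2:1][C@@H:8](CC#N)[CH2:6][C@@H:3]1C#N`: C3-C6 forms on one side and C1-C8 forms on the other. No bond has to be broken outright, and C6-C8 drops to a single bond.

Look at the left-hand molecule, `[CH2-:1]/[N+:5](C)=[CH:3]\C#N`, a small azomethine ylide. Its three reacting atoms run C1, N5, C3. As drawn, N5 carries the positive charge, a methyl group and a double bond to C3; C1 is a methylene end with the negative charge; C3 holds a hydrogen and a cyano group. The other molecule, `[CH2:6]=[CH:8]CC#N`, is a terminal alkene: C6 is its methylene end, and C8 holds a hydrogen and a cyanomethyl group.

Three atoms from the ylide and two from the alkene make a five-membered ring. That ring is the product, `C[N:5]1[CH2:1][C@@H:8](CC#N)[CH2:6][C@@H:3]1C#N`, a pyrrolidine. Going round it, the atoms run N5, C1, C8, C6, C3 and back to N5.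

Which end meets which? As drawn, C1 joins C8, the carbon with the cyanomethyl group, and C3 joins C6, the unsubstituted methylene end of the alkene. The substituted ring carbons, C3 and C8, have C6 between them, and C1 and N5 fill the other side of the ring. N5 keeps its methyl group and, in the product, has three single bonds and no formal charge. C3 and C8 are both stereocentres as drawn. The saddle point on the way to this product has the endo shape. How high does that saddle point stand?

Each number in a solvent rests on single points at the gas-phase geometries, in electronic energy at B3LYP-D3(BJ)/def2-SVP, and is set against the gas phase; the barrier is counted from the complex of the two partners; up to 0.5 kcal/mol counts as about the same. The calculation gives this step a barrier of 7.3 kcal/mol in the gas phase. In acetonitrile the conductor-like model raises the barrier by 0.6 kcal/mol and SMD raises it by 0.8 kcal/mol. In toluene the conductor-like model raises the barrier by 0.3 kcal/mol and SMD raises it by 0.5 kcal/mol: both count as about the same as in the gas phase. Between the two solvents in the conductor-like model the barrier differs by 0.3 kcal/mol, which counts as about the same. By charge is meant the IAO charge. The labelled atoms are C1, N5 and C3 of the ylide and C6 and C8 of the alkene, and at them C3-C6 forms, C1-C8 forms and C6-C8 drops to a single bond. The labelled atoms bear 0.16 e less charge, whatever its sign, at the transition state than at the reactant end of the path. In every 100 steps computed alike whose labelled atoms bear over 0.10 e less charge, signs aside, at the transition state, acetonitrile in the conductor-like model lowers the barrier in 31, raises it in 34 and leaves it about the same in 35: this step belongs to the 34 with the higher barrier; in SMD acetonitrile raises this step's barrier.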